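What exactly changes, atom by atom, between the two sides of this step?

Start with the groups at the reacting atoms in `C1CO[B:6]([CH2:2][C:9]#[C:1]C2CC2)O1.C[CH:8]=[O:4]>>C[C@H:8]([C:1](C1CC1)=[C:9]=[CH2:2])[O:4][B:6]1OCCO1`: B6 carries C2, a methylene carbon, and C2 is joined to C9, one end of the triple bond; C1, the other end, bears a cyclopropyl group, while C8 in the other molecule bears a methyl group, a hydrogen and the doubly bonded O4.

The step drawn here, read from left to right, is a propargylboration of an aldehyde, in which the far end of the triple bond takes the carbonyl carbon over a ring of six.

On the left stand two molecules. The boron compound `C(#CC1CC1)CB1OCCO1` has its boron in a ring of five atoms: boron, two oxygens and two methylene carbons. Its partner is acetaldehyde, `CC=O`. On the right stands one molecule, the allene `C=C=C(C1CC1)[C@@H](C)OB1OCCO1`.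

Two bonds form, C1-C8 and B6-O4, and one breaks, C2-B6. C9-C2 rises to a double bond, and O4-C8 drops to a single bond. C1-C9, drawn triple on the left, is drawn double on the right. C9 therefore has a double bond on each side, and C2 is the methylene end of the allene. C1 is bonded to the cyclopropyl group, C9 and C8. C8 is drawn with a defined configuration and carries the methyl group, the hydrogen, C1 and O4, and O4 links C8 to the boron of the ring.

By reaction energy is meant the difference between the separate, relaxed molecules of the two sides; the energies are electronic, in the gas phase; one set of geometries, optimised at B3LYP-D3(BJ)/def2-SVP, serves both levels.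

For this step the calculation gives a reaction energy of -42.0 kcal/mol at M06-2X/def2-TZVP and of -40.5 kcal/mol at ωB97M-V/def2-TZVP; the shift is +1.5 kcal/mol.

Among the 48 steps counted for this class, the shift has a median of +1.8 kcal/mol, eight of ten from +1.3 kcal/mol to +2.3 kcal/mol; among those counted, this step lies inside that span.

Given a further step of the class, add 1.8 kcal/mol to its reaction energy at M06-2X/def2-TZVP to estimate the one at ωB97M-V/def2-TZVP, give or take 0.5 kcal/mol (how far that span reaches from its median); the margin is on the shift between the two levels alone, not on how accurate either level is.

On this step: -42.0 kcal/mol plus 1.8 kcal/mol gives -40.2 kcal/mol, where ωB97M-V/def2-TZVP gives -40.5 kcal/mol, 0.3 kcal/mol away, inside the margin; taken over unchanged, the value at M06-2X/def2-TZVP would lie 1.5 kcal/mol from the one at ωB97M-V/def2-TZVP.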